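Student: When a paper quotes a barrier for a step like this one, how far does that number depend on the level of theory?

Tutor: Let us take a single case and begin with what sits on the reacting atoms in `C[Si](C)(C)[N:6]=[N+:2]=[N-:5].Clc1ccc([C:9]#[CH:8])cc1>>C[Si](C)(C)[n:6]1[n:2][n:5][c:9](-c2ccc(Cl)cc2)[cH:8]1`. On the azide side, N6 carries the trimethylsilyl group, N2 stands in the middle of the chain, and N5 is the free end with no group on it. On the alkyne side, C9 carries the chlorophenyl ring and C8 carries only a hydrogen. Two bonds form, N6-C8 and N5-C9, and the product has a ring of five atoms, with the silyl group still on N6 and the chlorophenyl ring on C9.

As drawn, from left to right, this step is a 1,3-dipolar cycloaddition of an azide to an alkyne.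

The saddle point and the minima on both sides were optimised at B3LYP-D3(BJ)/def2-SVP, and at the saddle point the reacting atoms form a ring of five atoms. Every other level here is a single point on those geometries. That leaves two open questions. How high is the barrier at each level? And how far does the barrier at each single-point level lie from the one at the optimisation level?

From here on, energies are given in electronic energy at B3LYP-D3(BJ)/def2-SVP in the gas phase and a barrier is counted from the complex of the two partners, unless something else is named. The optimisation level itself yields a 24.8 kcal/mol barrier in electronic energy above the complex of the two partners at B3LYP-D3(BJ)/def2-SVP in the gas phase.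

Now the basis set. A single point on the same structures brings a 23.8 kcal/mol barrier in electronic energy above the complex of the two partners at B3LYP-D3(BJ)/6-31G(d)//B3LYP-D3(BJ)/def2-SVP in the gas phase. Another basis set with that functional brings a 27.0 kcal/mol barrier in electronic energy above the complex of the two partners at B3LYP-D3(BJ)/def2-TZVP//B3LYP-D3(BJ)/def2-SVP in the gas phase.

Next come two other functionals. The first of them yields a 25.6 kcal/mol barrier in electronic energy above the complex of the two partners at PBE0-D3(BJ)/def2-TZVP//B3LYP-D3(BJ)/def2-SVP in the gas phase. The second yields a 28.4 kcal/mol barrier in electronic energy above the complex of the two partners at M06-2X/6-311+G(d,p)//B3LYP-D3(BJ)/def2-SVP in the gas phase.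

The product end of the path can be read in the same order. The optimisation level gives a reaction energy of -60.7 kcal/mol in electronic energy between the minima at the two ends of the path at B3LYP-D3(BJ)/def2-SVP in the gas phase. The single points then give a reaction energy of -62.0 kcal/mol in electronic energy between the minima at the two ends of the path at B3LYP-D3(BJ)/6-31G(d)//B3LYP-D3(BJ)/def2-SVP in the gas phase and a reaction energy of -53.9 kcal/mol in electronic energy between the minima at the two ends of the path at B3LYP-D3(BJ)/def2-TZVP//B3LYP-D3(BJ)/def2-SVP in the gas phase. With the other two functionals, the step has a reaction energy of -65.1 kcal/mol in electronic energy between the minima at the two ends of the path at PBE0-D3(BJ)/def2-TZVP//B3LYP-D3(BJ)/def2-SVP in the gas phase. The remaining level brings a reaction energy of -62.1 kcal/mol in electronic energy between the minima at the two ends of the path at M06-2X/6-311+G(d,p)//B3LYP-D3(BJ)/def2-SVP in the gas phase.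

Back to the barrier, then, and to the shifts against the optimisation level on those geometries, in the same order as before.

In electronic energy in the gas phase, the change from B3LYP-D3(BJ)/def2-SVP to B3LYP-D3(BJ)/def2-TZVP//B3LYP-D3(BJ)/def2-SVP raises the barrier, counted from the complex of the two partners, by 2.2 kcal/mol.

Next, in electronic energy in the gas phase, the change from B3LYP-D3(BJ)/def2-SVP to PBE0-D3(BJ)/def2-TZVP//B3LYP-D3(BJ)/def2-SVP moves the barrier, counted from the complex of the two partners, by 0.8 kcal/mol: the two values count as about the same.

Finally, in electronic energy in the gas phase, the change from B3LYP-D3(BJ)/def2-SVP to M06-2X/6-311+G(d,p)//B3LYP-D3(BJ)/def2-SVP raises the barrier, counted from the complex of the two partners, by 3.6 kcal/mol.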